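`CC[C:8](C)=[C:5]=O.COC(=O)OC[CH:6]=[O:4]`

To get from the starting materials to the product, C8-C6 and C5-O4 are the new bonds to make, C8-C5 drops to a single bond, and C6-O4 drops to a single bond. All other connections in the two molecules stay as they are.

One molecule is `CC[C:8](C)=[C:5]=O`, a ketene. C5 is its central carbon, double-bonded to C8 on one side and to its own oxygen on the other. C8 is the end carbon and carries an ethyl group and a methyl group.

The other molecule is `COC(=O)OC[CH:6]=[O:4]`, an aldehyde. C6 is the aldehyde carbon and O4 is its oxygen. C6 carries one hydrogen and a methylene group, and that methylene is joined through an oxygen to the carbonyl carbon of a methyl carbonate group.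

The product is `CC[C@@:8]1(C)[C:5](=O)[O:4][C@@H:6]1COC(=O)OC`. It holds a four-membered ring of three carbons and one oxygen, and this ring is a cyclic ester. The ketene gives the ring C8 and C5, and the aldehyde gives it C6 and O4. Walking round the ring from C5, one meets O4, then C6, then C8, and so returns to C5. C5 is now the ester carbonyl carbon, and the oxygen it brought from the ketene stays on it, outside the ring. O4 is the ring oxygen of the ester. C8 now has four carbon neighbours: C5, C6, and the ethyl and methyl groups from the ketene. C6 keeps its hydrogen and its methylene group, so the methyl carbonate group ends up on a side chain of the ring. C8 and C6 are neighbours in the ring, each bears four different substituents, and each is drawn with a defined configuration.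

43 reactions that we have computed ourselves make up a card of this reaction's class: each, as drawn, a [2+2] cycloaddition of a ketene with a carbonyl compound to a beta-lactone, each with a path that joins its two ends; all of them pair dichloroketene, or a ketene with a methyl group and a further group on its end carbon, with an aliphatic aldehyde; this reaction, of which the same holds, is not among them. A barrier counts from the separated molecules; all energies are electronic, at ωB97M-V/def2-TZVP//B3LYP-D3(BJ)/def2-SVP in the gas phase. Eight of ten barriers of the card lie between 14.8 kcal/mol and 26.1 kcal/mol; the median, 20.5 kcal/mol, is the estimate for this reaction. As an estimate for a member left out, the median of the others has a mean absolute error of 3.4 kcal/mol; for 37% of the members it lies within two kcal/mol. This reaction's barrier from the calculation itself is 23.4 kcal/mol. This barrier lies inside the span in which eight of ten of the card's barriers lie. The estimate came out 2.9 kcal/mol too low, a miss about as large as the card's mean error of 3.4 kcal/mol. At the saddle point, C8-C6: between 2.11 Å and 2.60 Å in eight of ten of the card's reactions, 2.39 Å in their median, which is the estimate, 2.22 Å in the calculation, 0.17 Å apart; C5-O4: between 1.58 Å and 2.08 Å in eight of ten of the card's reactions, 1.86 Å in their median, which is the estimate, 1.94 Å in the calculation, 0.08 Å apart. Which of the two forming bonds is the longer, the estimate has right: C8-C6. The saddle point is early, judged by how far the bond changes have come.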